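Start with the groups on and next to the reacting atoms in this reaction: `C[S@+:6]([CH2-:7])[CH2:2][CH2:8]c1ccc(C#N)cc1>>C[S:6][CH3:7].N#Cc1ccc([CH:8]=[CH2:2])cc1`. The step drawn here, read from left to right, is an alpha',beta elimination of a free sulfonium ylide over five centres, the ylide carbon taking the beta hydrogen, giving an alkene and a sulfide.

What does the left side hold? It holds one molecule, `[CH2-:7][S@@+:6](C)[CH2:2][CH2:8]c1ccc(C#N)cc1`. You can see that S6 carries a formal positive charge and three carbon groups: a methyl group, the methylene carbon C7 with a formal negative charge, and the methylene carbon C2. From C2 the chain runs on to C8. And what sits on C8? You find H8 there, along with a benzene ring that has a cyano group para to C8.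

Which bonds change? H8 passes from C8 to C7: the H8-C7 bond forms and the H8-C8 bond breaks. The C2-S6 bond breaks as well, and C8-C2 rises to a double bond.

What comes out on the right? You get two neutral molecules. S6 leaves with its original methyl group and with C7, now a methyl group itself, giving the sulfide `CSC`. C8 and C2 make up the vinyl group of the alkene `C=Cc1ccc(C#N)cc1`.

One level serves throughout, B3LYP-D3(BJ)/def2-SVP, and the energies are electronic; a barrier is counted from the reactant at its lowest located minimum; the structures are the gas-phase ones throughout, and a solvent model is laid on them in single-point calculations. This step has a barrier of 8.5 kcal/mol in the gas phase and one of 8.8 kcal/mol in a conductor-like polarizable continuum model of acetonitrile: a change of +0.3 kcal/mol. Taking the 62 counted steps of the class together, this change of medium moves the barrier by +1.2 kcal/mol in the median; +0.3 kcal/mol to +2.2 kcal/mol covers eight of ten steps; this step is one of the counted; it lies at the lower edge of that span. As for a further step of this class, the class's rule gives that step's barrier in the conductor-like model of acetonitrile as the one in the gas phase plus 1.2 kcal/mol, the margin being 1.0 kcal/mol, the span's greatest distance from the median; what the margin covers is the shift's spread among the counted steps, not a model's error; with 1.0 kcal/mol of margin on 1.2 kcal/mol, eight cases of ten share the sign of the shift, while its size runs from +0.3 kcal/mol to +2.2 kcal/mol: which way is settled, how far is not. For the step at hand, 8.5 kcal/mol plus 1.2 kcal/mol gives 9.7 kcal/mol, and the calculation in the conductor-like model of acetonitrile has 8.8 kcal/mol; the gap, 0.9 kcal/mol, lies inside the margin; the barrier in the gas phase, left as it is, lies 0.3 kcal/mol from the value computed in the conductor-like model of acetonitrile: nearer than the rule's estimate. This step's gas-phase barrier is better taken from ωB97M-V/def2-TZVP, which on the same geometries gives 15.8 kcal/mol.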